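`CC(C)[C:1]([C:8](C)=[O:10])=[C:2]=[O:4].CO[C:3]#[CH:7]>>CO[c:3]1[c:2](=[O:4])[c:1](C(C)C)[c:8](C)[o:10][cH:7]1`

`C[C:8](=[O:10])[C:1](c1cccnc1)=[C:2]=[O:4].CO[C:3]#[CH:7]>>CO[c:3]1[c:2](=[O:4])[c:1](-c2cccnc2)[c:8](C)[o:10][cH:7]1`

Each of the two reactions drawn here, read from left to right, is a [4+2] cycloaddition of an alpha-oxoketene with an alkyne to a 4H-pyran-4-one.

One thing separates the two drawings: C1 of the ketene carries an isopropyl group in the isopropyl member and a 3-pyridyl group in the 3-pyridyl member. The isopropyl group is joined through its central carbon, which bears two methyl groups. The 3-pyridyl group is a six-membered ring of five carbons and one nitrogen, joined through a ring carbon with one further ring carbon between it and the nitrogen. All else is shared by the two members. In each ketene, C1 is double-bonded to C2, and C2 is double-bonded to O4. C1 also carries an acetyl group, whose carbonyl carbon is C8 and whose oxygen is O10. The partner is methoxyacetylene: C3 bears the methoxy group and is triple-bonded to C7, the end carbon with its hydrogen. The four atoms O10, C8, C1 and C2 join the two alkyne carbons. Two bonds form: O10-C7 and C2-C3. No bond breaks outright. As drawn, O10-C8 drops to a single bond, C8-C1 rises to a double bond, C1-C2 drops to a single bond, and C7-C3 drops to a double bond. The changed group sits on C1, which forms no new bond to another atom and stands next to C2, one end of a new bond. Each product has one six-membered ring of five carbons and one oxygen. In that ring, C2 is the ketone carbon with O4, C3 bears the methoxy group, C1 bears the varied group, and C8 bears its methyl group.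

A gap is called only where it is larger than 1.0 kcal/mol; either member's barrier starts from the separated molecules; the level B3LYP-D3(BJ)/def2-SVP and the gas phase apply to every barrier here; one set of geometries, from B3LYP-D3(BJ)/def2-SVP, serves both kinds of energy, and the harmonic frequencies come from there too; the free energies are for 298.15 K, each molecule taken as an ideal gas at 1 atm; two freely moving molecules have become one body at the saddle point, which trades translation and rotation for vibration, and the free energy counts this trade where the electronic energy does not.

The barriers in electronic energy are 21.0 kcal/mol for the isopropyl member and 19.1 kcal/mol for the 3-pyridyl member; between the two lies a gap of 1.9 kcal/mol, the 3-pyridyl member being the lower.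

In free energy, the isopropyl member has a barrier of 34.3 kcal/mol and the 3-pyridyl member one of 32.4 kcal/mol; the gap is 1.9 kcal/mol, and the lower barrier is the 3-pyridyl member's.

The change from electronic energy to free energy moves the isopropyl member's barrier by +13.3 kcal/mol and the 3-pyridyl member's by +13.3 kcal/mol: taken as the 3-pyridyl member's barrier less the isopropyl member's, the gap is -1.9 kcal/mol before the change and after, the same to the tenth.

Taking the counted pairs of the class together, 299 pairs of 216 reactions, 12.7 kcal/mol is the median size of a barrier's move and 0.5 kcal/mol that of a gap's; eight of ten gaps move by 0.8 kcal/mol or less; where the gap is called in electronic energy, in 196 pairs, the order holds in free energy in 170, turns in none and is too close to call in 26; the count takes in this pair too.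

When a further pair of the class is taken up, the estimate of the gap in free energy is the gap in electronic energy, to within 0.8 kcal/mol in eight cases of ten; against a gap's 0.5 kcal/mol, a barrier's own median move is 12.7 kcal/mol: twice as much or more; what is counted is what the change of the kind of energy does to a pair's gap, not the error of the harmonic treatment.

The gap of this pair moves by 0.0 kcal/mol, which lies within the 0.8 kcal/mol that covers eight cases of ten; the order of the two holds, with the 3-pyridyl member the lower in electronic energy as in free energy.

How often such an estimate holds was counted on some computed cases of the class; for further cases it may hold less often.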